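Which bonds have to be made and broken in `C[S@@:6](=[O:7])[C@:1](C)(C=O)[CH3:8]>>C[S:6][OH:7].C[C:1](C=O)=[CH2:8]`, what sits at the reacting atoms, and how high is the barrier of this step?

H8-O7 has to form, H8-C8 and C1-S6 have to break, C8-C1 rises to a double bond, and S6-O7 drops to a single bond. As drawn, from left to right, this step is a sulfoxide syn elimination.

The reactant `C[S@@](=O)C(C)(C)C=O` is one open-chain molecule with no ring. Its sulfur atom S6 is drawn with a defined configuration and carries three groups: a methyl group, the oxygen O7 through a double bond, and the carbon C1. C1 bears no hydrogen. Its four neighbours are S6, C8, a second methyl group and a formyl group. C8 is itself a methyl carbon, and H8 is one of its three hydrogens. Read along the bonds of the reactant, the reacting atoms run O7, S6, C1, C8, H8, and the two ends of that chain are the pair that has to form the new bond. O7 is bonded to S6 on both sides of the arrow. The formyl group and the two methyl groups that take no part in the list of changes stand on C1 and S6 in the reactant and remain on those atoms in the products.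

The step turns one molecule into two. The first product, the sulfenic acid `C[S:6][OH:7]`, has the new bond H8-O7, and its S6 now bears the methyl group and O7, with C1 gone from it. The second product, the unsaturated aldehyde `[CH2:8]=[C:1](C)C=O`, has its new double bond between C8 and C1: C8 is now a methylene end, and C1 bears that double bond, the methyl group and the formyl group.

B3LYP-D3(BJ)/def2-SVP for energies, geometries and harmonic frequencies alike, an ideal gas at 298.15 K and 1 atm; in this class one molecule passes through the saddle point, and barriers count from the reactant at its lowest located minimum. A Gibbs free energy of activation adds to the electronic barrier the changes in zero-point energy, thermal enthalpy and, times minus the temperature, entropy. The barrier goes from 15.5 kcal/mol in electronic energy to 13.2 kcal/mol in free energy: by -2.3 kcal/mol. In the 66 reactions counted for this class the median correction is -4.0 kcal/mol, four in five from -4.8 kcal/mol to -3.1 kcal/mol; here it lies over that range. Among these reactions a correction of -4.0 kcal/mol brought the electronic barrier to the one in free energy, within a margin of 0.9 kcal/mol, in at least four cases in five. Here: 15.5 kcal/mol less 4.0 kcal/mol leaves 11.5 kcal/mol, against 13.2 kcal/mol computed: 1.7 kcal/mol apart, outside the margin. With the geometries unchanged, a better level, ωB97M-V/def2-TZVP, gives this step an electronic barrier of 31.1 kcal/mol.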